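`CO[C:1]([O:6][C@@H:3](C1CC1)[CH:2]=[CH2:7])=[CH2:4]>>CO[C:1](=[O:6])[CH2:4][CH2:7]/[CH:2]=[CH:3]/C1CC1`

`CO[C:1]([O:6][C@@H:3](C(F)F)[CH:2]=[CH2:7])=[CH2:4]>>CO[C:1](=[O:6])[CH2:4][CH2:7]/[CH:2]=[CH:3]/C(F)F`

The two reactions drawn here belong to one class: read from left to right, each is a Claisen-type [3,3]-sigmatropic rearrangement of an allyl vinyl or allyl aryl ether, sulfide or amine.

One change separates the two structures: the group on C3 is a cyclopropyl ring in the cyclopropyl member and a difluoromethyl group in the difluoromethyl member. Every other atom is identical. Cyclopropyl: a three-carbon ring, tied to C3 through one ring carbon. Difluoromethyl: one carbon carrying two fluorines and a hydrogen. Each reactant is an allyl vinyl ether, with O6 linking C3 of the allyl part to C1 of the vinyl part. C1 also carries a methoxy group and a double bond to the methylene end C4. C3 is a stereocentre with one hydrogen, joined to C2, and C2 has a double bond to the methylene end C7. In both members, C4-C7 forms and O6-C3 breaks. C1-O6 rises to a double bond, and so does C3-C2. C4-C1 drops to a single bond, and so does C2-C7. The changed group stands directly on a reacting atom: C3 loses its bond to O6. Both products are methyl esters: C1 is now the carbonyl carbon, followed by the methylene links C4 and C7, then a trans alkene between C2 and C3, with the changed group on C3.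

No structure is optimised anew for either level: the geometries are those of B3LYP-D3(BJ)/def2-SVP; two barriers that lie 1.0 kcal/mol or less apart count as too close to call; all barriers here are electronic energies in the gas phase; a barrier means, for both members, the height above the reactant at its lowest located minimum. The members are compared by their boat transition states, and the chair ones are left out.

The barriers at M06-2X/def2-TZVP are 26.0 kcal/mol for the cyclopropyl member and 27.2 kcal/mol for the difluoromethyl member, a gap of 1.2 kcal/mol with the cyclopropyl member as the lower.

For the cyclopropyl member the barrier at ωB97M-V/def2-TZVP is 24.9 kcal/mol, for the difluoromethyl member it is 25.9 kcal/mol: the two lie 1.0 kcal/mol apart, too close to call.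

The change from M06-2X/def2-TZVP to ωB97M-V/def2-TZVP moves the cyclopropyl member's barrier by -1.1 kcal/mol and the difluoromethyl member's by -1.3 kcal/mol; taken as the difluoromethyl member's barrier less the cyclopropyl member's, the gap is +1.2 kcal/mol at M06-2X/def2-TZVP and +1.0 kcal/mol at ωB97M-V/def2-TZVP, a move of 0.2 kcal/mol.

With 1,459 pairs of 1,490 reactions of this class counted, the sizes of the moves have these medians: 1.2 kcal/mol for a barrier, 0.2 kcal/mol for a gap; for eight of ten gaps the move is 0.4 kcal/mol or less; among the 820 pairs with a called gap at M06-2X/def2-TZVP the order is the same at ωB97M-V/def2-TZVP for 753, the other way round for none and too close to call for 67; the count holds this pair too.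

Should a further pair of this class come up, the gap at M06-2X/def2-TZVP carries over to ωB97M-V/def2-TZVP as it is, within 0.4 kcal/mol in eight cases of ten; a single barrier is another matter: its median move, 1.2 kcal/mol, is at least twice the gap's, 0.2 kcal/mol; the 0.4 kcal/mol comes from the spread of the gaps' moves and holds nothing of the error of either level.

Here the gap moves by 0.2 kcal/mol and so lies within the 0.4 kcal/mol that eight of ten keep; the pair's order, called at M06-2X/def2-TZVP, comes too close to call at ωB97M-V/def2-TZVP.

How often such an estimate holds was counted on some computed cases of the class; for further cases it may hold less often.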